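How high is the barrier in `C/[CH:2]=[CH:9]/[CH:6]=[CH:8]/COC[CH:3]=[CH2:1]>>C[C@H:2]1[CH2:1][C@@H:3]2COC[C@H:8]2[CH:6]=[CH:9]1`, and what does its transition state look like?

On seeing these structures, the forecaster thought that the diene ends C2 and C8 would add across the terminal alkene C3-C1 in one motion. The step drawn here, read from left to right, is an intramolecular Diels-Alder reaction.

Read the drawing with me before we go on. A methyl group sits on C2, and the diene runs through C2, C9, C6 and C8. From C8 a methylene, an oxygen and a second methylene lead to C3, which carries the terminal alkene C3-C1. Two bonds form, C8-C3 and C2-C1. C6-C9 rises to a double bond, while C8-C6, C9-C2 and C3-C1 each drop to a single bond. The product holds a six-membered carbon ring fused to a five-membered ring that contains the oxygen.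

Now follow the reasoning toward the numbers. The forecaster reasoned that neither partner carried a polarising group, so the barrier should sit in the range of an unactivated thermal ring closure. The tether was expected to lower it somewhat through entropic help. The trans ring junction was expected to raise it again. The forecaster argued that the tether would hold C8 and C3 close, so C8-C3 should be the shorter forming bond. The methyl group on C2 should add a cost to the approach, and the forecaster inferred that C2-C1 would be noticeably longer. The forecaster reasoned that both bonds would stay well above their single-bond lengths with the diene largely intact, so the transition state should be central.

Let us turn to the calculation, and to the energy first. For the energies, what follows is electronic energy with zero-point energy at ωB97M-V/def2-TZVP on geometries from B3LYP-D3(BJ)/def2-SVP in the gas phase, with each barrier counted from the minimum at the reactant end of the path, wherever nothing else is named. The climb from the open chain to the saddle point comes out as a barrier of 23.2 kcal/mol above the minimum at the reactant end of the path, in electronic energy with zero-point energy at ωB97M-V/def2-TZVP//B3LYP-D3(BJ)/def2-SVP in the gas phase. The blind forecast of 25.0 kcal/mol for the barrier in electronic energy with zero-point energy above the minimum at the reactant end of the path at ωB97M-V/def2-TZVP//B3LYP-D3(BJ)/def2-SVP in the gas phase lies 1.8 kcal/mol over the calculated value and counts as a hit. Beyond the saddle point lies a reaction energy of -34.8 kcal/mol between the minima at the two ends of the path, in electronic energy with zero-point energy at ωB97M-V/def2-TZVP//B3LYP-D3(BJ)/def2-SVP in the gas phase.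

Now to the saddle point itself, whose ring fusion is trans. Take the tethered bond: the optimised structure has a C8-C3 distance of 2.16 Å at the transition state. The forecast of 2.14 Å for C8-C3 is 0.02 Å shorter than the calculated value and counts as a hit. For the other new bond the calculation has a C2-C1 distance of 2.31 Å. The forecast of 2.32 Å for C2-C1 is 0.01 Å longer than the calculated value and counts as a hit. Set side by side, C8-C3 at the transition state, 2.16 Å, is shorter than C2-C1, 2.31 Å. The product end of the path carries a C8-C3 distance of 1.53 Å at the product end of the path and a C2-C1 distance of 1.55 Å.

Next comes the bonding at the saddle point, and to begin with its measure: bond orders are Wiberg bond orders in the IAO basis and charges are IAO charges, at B3LYP-D3(BJ)/def2-SVP. The two new bonds carry a C8-C3 bond order of 0.36 at the transition state and a C2-C1 bond order of 0.35. The three bonds of the diene stand at a C6-C9 bond order of 1.38, a C8-C6 bond order of 1.46 and a C9-C2 bond order of 1.49. The alkene bond comes in at a C3-C1 bond order of 1.52. For the progress of each new bond, C8-C3 has made 37% of its change in bond order, and C2-C1 has made 35% of its change in bond order. At the transition state, C8-C3 and C2-C1 are about equally far along. The two forming bonds have made 36% of their change in bond order on average at the transition state. The path has a single stage. On the place of the saddle point along the path, the blind forecast that the transition state would be central does not hold: the saddle point is early.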